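Let us begin with what the forecaster could see: the structures, the bonds that change, the level and the medium. It could see no number of the calculation. On the board we write `C1CN(CCN1c1ccccc1)CCn1c(oc2[n:7]cccc12)=O.[CH3:8][Br:1]>>C1N(CCN(CCn2c3ccc[n+:7]([CH3:8])c3oc2=O)C1)c1ccccc1.[Br-:1]`. In kind, the step is a substitution of halide by the ring nitrogen of a pyridine-type ring.

The substrate holds N7 as a member of its six-membered ring, which is fused to the five-membered ring with the carbonyl group. The bromomethane holds C8 bonded to Br1. Between the two sides N7-C8 forms and C8-Br1 breaks. Two neutral molecules stand on the left, and a cation and a bromide ion stand on the right.

The forecaster reasoned that this separation of charge should be costly. It judged N7 a weak nucleophile. It argued that the neighbouring oxygen should draw electron density from the adjacent position, and that the carbonyl group should lower the density of the pyridine ring further. The forecaster expected the ring nitrogen of the carbamate to give back too little density to offset this. It reasoned that the distant phenylpiperazine arm could not conjugate with the reacting centre, and that it might lower the barrier slightly. The forecaster took an ordinary pyridine with bromomethane as its reference, and it reasoned that the deactivation should add a little to that barrier.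

For the geometry, the forecaster expected the carbon-bromine bond to be stretched well beyond its normal length. It reasoned that a weak nucleophile and the need to develop charge should favour a late transition state, so the forming N7-C8 bond should be fairly short.

We turn to the calculation. The coordinates and energies were obtained with a neural network potential named OrbMol v2. For the energies, gas-phase free energy (298 K, 1 atm, low modes after Grimme) is meant, counted from the complex of both partners, except where stated. How high is the climb? The computation shows a barrier of 33.8 kcal/mol. The blind guess of 31.0 kcal/mol for the barrier was 2.8 kcal/mol too low. The barrier rests on a single initial conformer.

Next we ask how the two partners stand at the transition state. Wiberg bond orders and charges are those of GFN2-xTB. The substrate has given up charge at the transition state, and the bromomethane has taken up charge at the transition state. The bonds themselves carry a bond order of 0.40 for N7-C8 at the saddle and a bond order of 0.52 for C8-Br1.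

Now the distances. For the bond that breaks, we have a C8-Br1 separation of 1.94 Å at the start of the path and then a C8-Br1 distance of 2.53 Å at the saddle. The guess of 2.52 Å for C8-Br1 lay 0.01 Å too short. For the bond that forms, the optimised structures have N7-C8 measuring 1.48 Å at the path's end and an N7-C8 distance of 1.89 Å at the saddle point. The forecast of 1.98 Å for N7-C8 was 0.09 Å too long. The potential stands in for ωB97M-V in def2-TZVPD.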